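Look first at what sits on the reacting atoms in `c1ccc(O/[CH:1]=[CH:7]\[O:4][CH2:5][CH:2]=[CH2:3])cc1`. C1 and C7 are the two carbons of a double bond, and each carries an oxygen: C1 bears the phenoxy group, C7 bears O4. O4 is tied through the methylene carbon C5 to an allyl unit, C5, C2, C3, with C3 as the open end of the chain. Now compare with the product, `c1ccc(O[C@H:1]([CH2:3][CH:2]=[CH2:5])[CH:7]=[O:4])cc1`. There C1 is bonded to C3, C7 and O4 make up an aldehyde, and C5 has become the open end of the alkene.

Which bonds have to change, then? C1-C3 forms. O4-C5 breaks. C7-O4 rises to a double bond, and so does C5-C2. C1-C7 drops to a single bond, and C2-C3 drops to a single bond as well. The reacting atoms make a ring of six at the transition state, and on the path we follow today that ring is a boat.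

What would you say with nothing but these drawings? A forecaster was asked exactly that. The forecaster reasoned that the boat shape should cost something over a chair. It thought that the phenoxy oxygen on C1 would make the rearrangement easier by supporting positive character at that carbon, a polarity that is probably mistaken, since in the usual picture C1 is enolate-like and positive character builds on the allyl unit. Weighing the two, it guessed a barrier somewhat above what a chair would need. The forecaster argued that the same oxygen would push the transition state toward dissociation, so that the carbon-oxygen bond should give way before the carbon-carbon bond closes. It expected energy to be released on going from enol ether to aldehyde, and it concluded that the transition state would be early. The forecaster pictured a single pass over one transition state, and no intermediate was expected.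

Now we walk the path from the reactant end. Two conventions before any number. On energies: unless something else is named, an energy here is an electronic energy at B3LYP-D3(BJ)/def2-SVP in the gas phase, and a barrier is counted from the minimum at the reactant end of the path. On the electronic bookkeeping: the charges are IAO charges and the bond orders are of Wiberg's kind, in the IAO basis.

Keep your eye on two distances, C3 to C1 and O4 to C5. Our opening stop lies on the way up: 25% into the stretch of the path in which the bonds change, the electronic energy at B3LYP-D3(BJ)/def2-SVP in the gas phase stands at 24.9 kcal/mol above the minimum at the reactant end of the path; C1-C3 is 2.66 Å long (bond order 0.11), O4-C5 is 1.89 Å long (0.54).

How high is the top? At the saddle point the path shows a barrier in electronic energy above the minimum at the reactant end of the path at B3LYP-D3(BJ)/def2-SVP in the gas phase that comes to 28.2 kcal/mol. On the same geometries a second method yields a barrier in electronic energy above the minimum at the reactant end of the path at ωB97M-V/def2-TZVP//B3LYP-D3(BJ)/def2-SVP in the gas phase that comes to 35.7 kcal/mol. The blind forecast of 30.0 kcal/mol for the barrier in electronic energy above the minimum at the reactant end of the path at B3LYP-D3(BJ)/def2-SVP in the gas phase came out 1.8 kcal/mol too high, which counts as a hit.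

And where along the stretch is that top? In the calculation, the transition state comes at 43% of the stretch of the path in which the bonds change. As for its position, the blind forecast that the transition state would be early does not hold: judged by how far the bond changes have come, the transition state is central.

Beyond the top, look at the same two distances again, and at what remains between O4 and C5: 77% into the stretch of the path in which the bonds change, the electronic energy at B3LYP-D3(BJ)/def2-SVP in the gas phase stands at 18.4 kcal/mol above the minimum at the reactant end of the path; C1-C3 is 2.02 Å long (bond order 0.65), O4-C5 is 2.45 Å long (0.06).

Do the two bonds keep pace with one another? Each has its own midpoint: O4-C5 reaches half of its change at 30% of the stretch of the path in which the bonds change, while C1-C3 reaches half of its change at 64% of that stretch. Concerning the sequence, the blind forecast that O4-C5 would change before C1-C3 along the path holds: along the path C1-C3 lags behind O4-C5.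

One question is left: does the path pause anywhere between the two ends? On the shape of the path, the forecast that the path would run in one stage holds: the path runs in one stage.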